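`COC(=O)[C:9](C)=[N+:6]=[N-:8].C[C:1]#[C:4]c1ncco1`

Both reactions start from the same diazo ester, `COC(=O)[C:9](C)=[N+:6]=[N-:8]`, whose carbon C9 bears a methyl group and the ester group and whose terminal nitrogen is N8. Both alkyne partners carry a methyl group on C1. In both reactions C9-C1 forms and N8-C4 forms, and these two new bonds tie the chain C9, N6, N8 to the alkyne carbons C1 and C4. The one change is the group on C4: oxazol-2-yl in `COC(=O)[C:9](C)=[N+:6]=[N-:8].C[C:1]#[C:4]c1ncco1>>COC(=O)[C@@:9]1(C)[N:6]=[N:8][C:4](c2ncco2)=[C:1]1C` and (methoxycarbonyl)methyl in `COC(=O)[C:9](C)=[N+:6]=[N-:8].COC(=O)C[C:4]#[C:1]C>>COC(=O)C[C:4]1=[C:1](C)[C@:9](C)(C(=O)OC)[N:6]=[N:8]1`. C4 is an atom that gains a bond, and the varied group sits directly on it; C1, its partner across the triple bond, gains the other new bond.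

What does this one change do to the barrier? Does it touch the bond at C4 alone, or C9-C1 as well? How evenly do the two new bonds form in each member?

For the energies, unless the sentence names something else, read every energy as electronic energy at ωB97M-V/def2-TZVP on geometries from B3LYP-D3(BJ)/def2-SVP in the gas phase and every barrier as measured from the complex of the two partners. In the calculation, from the (methoxycarbonyl)methyl member to the oxazol-2-yl member the barrier in electronic energy above the complex of the two partners at ωB97M-V/def2-TZVP//B3LYP-D3(BJ)/def2-SVP in the gas phase goes down by 1.5 kcal/mol, from 27.3 kcal/mol to 25.8 kcal/mol.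

The varied group stands on C4. The bond to ask about next is N8-C4, at each saddle point. N8-C4 at the transition state of the oxazol-2-yl member, 2.24 Å, is longer than that bond at the transition state of the (methoxycarbonyl)methyl member, 2.17 Å. The optimised structures give both new bonds side by side: the oxazol-2-yl member shows lengths of 2.29 Å for C9-C1 and 2.24 Å for N8-C4 at the transition state of the oxazol-2-yl member. The (methoxycarbonyl)methyl member shows lengths of 2.30 Å for C9-C1 and 2.17 Å for N8-C4 at the transition state of the (methoxycarbonyl)methyl member.

How far have the bonds come? For this question, the bond orders are of Wiberg's kind, in the IAO basis, at B3LYP-D3(BJ)/def2-SVP. Across the pair, the two members are about the same in the C9-C1 distance and the mean share of their change in bond order that the two forming bonds have made, all at the transition state. How evenly do the two bonds change? The synchronicity at the transition state of the (methoxycarbonyl)methyl member, 1.00, is larger than that at the transition state of the oxazol-2-yl member, 0.94. As for the place of the saddle point on the path, the transition state is early in both members.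

Where does the step end, once the ring of five atoms stands? The reaction energy in electronic energy between the minima at the two ends of the path at ωB97M-V/def2-TZVP//B3LYP-D3(BJ)/def2-SVP in the gas phase for the (methoxycarbonyl)methyl member, -42.7 kcal/mol, and that for the oxazol-2-yl member, -43.1 kcal/mol, are about the same.

Barriers from the method of the geometries stand beside those above. The oxazol-2-yl member has a barrier of 25.1 kcal/mol in electronic energy above the complex of the two partners at B3LYP-D3(BJ)/def2-SVP in the gas phase for the oxazol-2-yl member. The (methoxycarbonyl)methyl member has a barrier of 26.0 kcal/mol in electronic energy above the complex of the two partners at B3LYP-D3(BJ)/def2-SVP in the gas phase for the (methoxycarbonyl)methyl member.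

Does the N8-C4 distance at the transition state go along with the barrier in this pair?

In this pair the lower barrier in electronic energy above the complex of the two partners at ωB97M-V/def2-TZVP//B3LYP-D3(BJ)/def2-SVP in the gas phase goes with the longer N8-C4 distance at the transition state.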